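Start with what hangs on the reacting carbons. In the diene `F[C:2]([CH:6]=[CH2:7])=[CH2:5]`, C2 carries a fluorine, while C5 and C7 are plain methylene ends and C6 has only a hydrogen. In the alkene `N#C/[CH:3]=[CH:8]/Cl`, C3 carries the cyano group and C8 carries the chlorine, and the two groups lie on opposite sides of the double bond as drawn.

The product `N#C[C@@H:3]1[CH2:5][C:2](F)=[CH:6][CH2:7][C@H:8]1Cl` tells which end meets which. C7-C8 forms, and C5-C3 forms, so a six-membered carbon ring closes. The chlorine-bearing carbon is joined to the methylene end away from the fluorine, and the cyano-bearing carbon to the methylene end next to it. Inside the diene, C6-C2 rises to a double bond, and the fluorine ends up on that new ring alkene. C7-C6 drops to a single bond, C2-C5 drops to a single bond, and C8-C3 drops to a single bond. At the saddle point the reacting atoms form a ring of six atoms, and the arrangement located is the exo one.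

The saddle point and the minima on both sides were optimised at B3LYP-D3(BJ)/def2-SVP; every other level named below is a single point on those structures. For anyone reading a barrier out of a paper, the practical questions are these. How high is the climb for this step? By how much does that number differ when the energy is re-evaluated at each of the other two levels? What does the ring closure give back?

A convention comes before any energy: what follows is electronic energy at B3LYP-D3(BJ)/def2-SVP in the gas phase wherever nothing else is named, with each barrier counted from the separated molecules.

The shifts come before the barriers. Keeping the same family and swapping the basis set, in electronic energy in the gas phase, the change from B3LYP-D3(BJ)/def2-SVP to B3LYP-D3(BJ)/6-31G(d)//B3LYP-D3(BJ)/def2-SVP moves the barrier, counted from the separated molecules, by 0.9 kcal/mol, which counts as about the same. For the remaining level, in electronic energy in the gas phase, the change from B3LYP-D3(BJ)/def2-SVP to PBE0-D3(BJ)/def2-TZVP//B3LYP-D3(BJ)/def2-SVP moves the barrier, counted from the separated molecules, by 0.3 kcal/mol, which counts as about the same.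

Now the barriers themselves, in the same order: with the saddle point and the minima on both sides kept as optimised at B3LYP-D3(BJ)/def2-SVP, the barrier in electronic energy above the separated molecules in the gas phase comes to 15.9 kcal/mol at B3LYP-D3(BJ)/def2-SVP, 15.0 kcal/mol at B3LYP-D3(BJ)/6-31G(d) and 16.1 kcal/mol at PBE0-D3(BJ)/def2-TZVP.

That leaves the energy of the finished ring against the two starting molecules. At the geometry's own level the calculation finds a reaction energy in electronic energy between the separate, relaxed molecules of the two sides at B3LYP-D3(BJ)/def2-SVP in the gas phase that comes to -47.0 kcal/mol. The first single point yields a reaction energy in electronic energy between the separate, relaxed molecules of the two sides at B3LYP-D3(BJ)/6-31G(d)//B3LYP-D3(BJ)/def2-SVP in the gas phase that comes to -47.1 kcal/mol. The second single point has a reaction energy in electronic energy between the separate, relaxed molecules of the two sides at PBE0-D3(BJ)/def2-TZVP//B3LYP-D3(BJ)/def2-SVP in the gas phase that comes to -50.7 kcal/mol.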